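`C=[C:5]1C[CH:8]=[C:9](O)[N:2]1N`

As drawn, the two reactants are the same five-membered ring. N2 sits between C5, which carries an exocyclic methylene group, and C9, which carries a hydroxyl group and is double-bonded to C8. The one change is the group on N2: an amino group in `C=[C:5]1C[CH:8]=[C:9](O)[N:2]1N`, a plain hydrogen in `C=[C:5]1C[CH:8]=[C:9](O)[NH:2]1`. That group stands directly on an atom that loses a bond. Set against the products, `C=[C:5]1C[CH:8]1/[C:9](O)=[N:2]/N` and `[H]/[N:2]=[C:9](\O)[C@H:8]1C[C:5]1=C`, N2-C5 breaks and C5-C8 forms, which leaves a three-membered ring bearing the methylene group. N2-C9 rises to a double bond and C9-C8 drops to a single bond. The four reacting atoms form a ring of four at the saddle point. The amino case written out in full is `C=[C:5]1C[CH:8]=[C:9](O)[N:2]1N>>C=[C:5]1C[CH:8]1/[C:9](O)=[N:2]/N`.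

What would one say with the structures alone in hand? The forecaster reasoned that the neighbouring lone pairs of the two nitrogens would repel one another and weaken the bond that has to break. It reasoned that N2 should take on imine character at the saddle point, and that the lone pair of the amino nitrogen could spread into the new double bond. The forecaster thought that part of this help should be felt at the saddle point, while the hydrogen member would get none of it. It therefore expected the amino member to react with the lower barrier, and it guessed a gap on the ground that the group would act at one atom and only through conjugation.

A word on conventions comes next: what follows is electronic energy at B3LYP-D3/TZVP in the gas phase wherever nothing else is named, with each barrier counted from the reactant as the data set optimised it on its own. The energies are the RGD1 data set's own, at B3LYP-D3/TZVP; the set assigned each saddle point to its reaction with a trained classifier and reports no path followed from any of them at a DFT level; bond orders and charges are ours, at B3LYP-D3(BJ)/def2-SVP on the data set's geometries. On the two barriers: the blind forecast that the amino member would have the lower barrier holds: the barrier in electronic energy at B3LYP-D3/TZVP in the gas phase (above the reactant as the data set optimised it on its own) for the amino member, 67.2 kcal/mol, is lower than that for the hydrogen member, 75.3 kcal/mol. From one member to the other, the calculation finds that the barrier in electronic energy at B3LYP-D3/TZVP in the gas phase (above the reactant as the data set optimised it on its own) of the amino member lies 8.1 kcal/mol below that of the hydrogen member. On the size of the gap: the blind forecast of 3.0 kcal/mol for the gap by which the amino member would lie below the other, both barriers taken in electronic energy at B3LYP-D3/TZVP in the gas phase (above the reactant as the data set optimised it on its own), came out 5.1 kcal/mol too small. The product side is worth a look as well, and there the calculation finds that the reaction energy in electronic energy at B3LYP-D3/TZVP in the gas phase (between the molecules of the two sides, each as the data set optimised it on its own) for the hydrogen member, 17.4 kcal/mol, and that for the amino member, 17.4 kcal/mol, are about the same.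

Now the two saddle points, with one definition up front: by bond order is meant the Wiberg bond order in the IAO basis, by charge the IAO charge, at B3LYP-D3(BJ)/def2-SVP on the data set's geometries. The changed group stands on N2. The bond to ask about is N2-C5, set against C5-C8. The calculation finds that at the transition state of the amino member, N2-C5 is further along than C5-C8, and that at the transition state of the hydrogen member, C5-C8 is less advanced than N2-C5. As to how evenly the bonds change, the synchronicity at the transition state of the amino member, 0.81, is larger than that at the transition state of the hydrogen member, 0.74. On position, the calculation finds that the transition state is central in both members. Beyond that, the two members are about the same in the mean share of their change in bond order that the two forming and breaking bonds have made and the charge on C8, all at the transition state.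

The charges on the two atoms of the breaking bond remain. At the nitrogen that bears the changed group, the calculation finds that the charge on N2 at the transition state of the hydrogen member, -0.55 e, is more negative than that at the transition state of the amino member, -0.29 e. At the carbon it parts from, the charge on C5 at the transition state of the amino member, 0.13 e, is more negative than that at the transition state of the hydrogen member, 0.18 e. Does the charge on C5 go along with the barrier here?

In this pair the lower barrier in electronic energy at B3LYP-D3/TZVP in the gas phase goes with the less positive charge on C5 at the transition state.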